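`C[n:5]1[n:9][n:3][c:4](-c2ccc(-c3ccc(Cl)cc3)cc2)[n:1]1`

The structures as drawn put a methyl group on N5 and a chlorine-bearing biaryl group on C4, in a five-membered ring of C4, N3, N9, N5 and N1. N5 is bonded to N9 and N1, and C4 is bonded to N3 and N1. The step as drawn is `C[n:5]1[n:9][n:3][c:4](-c2ccc(-c3ccc(Cl)cc3)cc2)[n:1]1>>C[N-:5][N+:1]#[C:4]c1ccc(-c2ccc(Cl)cc2)cc1.[N:9]#[N:3]`.

As drawn, from left to right, this step is a loss of dinitrogen from a 2,5-disubstituted tetrazole to a nitrile imine.

Two ring bonds break, C4-N3 and N5-N9, so N9 and N3 leave as dinitrogen, while N5, N1 and C4 stay joined in the nitrile imine.

From the structures one would expect a stable ring to give way to a high-energy dipole. The forecaster reasoned that the barrier would be set by the break-up of the ring and by the charge separation in the nitrile imine. The biaryl group and the methyl group should each help only a little, in the forecaster's view. The forecaster expected C4-N3 to lengthen first. It reasoned that the biaryl group and the forming triple bond would ease that motion. N5-N9 should then break only with dinitrogen pulling away. The forecaster concluded that one concerted event through one transition state would carry the step, with no intermediate. Much of the fragmentation should have to be done before dinitrogen could depart, and the forecaster judged that the transition state would sit late.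

Now to the path itself. Barriers are counted from the minimum at the reactant end of the path; unless something else is named they are given in electronic energy, in the gas phase, at B3LYP-D3(BJ)/def2-SVP. By bond order is meant the Wiberg bond order in the IAO basis, by charge the IAO charge.

The two ring bonds to watch are C4-N3 and N5-N9: at 24% of the stretch of the path in which the bonds change the electronic energy at B3LYP-D3(BJ)/def2-SVP in the gas phase is 28.9 kcal/mol above the minimum at the reactant end of the path, with C4-N3 at 1.41 Å (bond order 1.12), N5-N9 at 1.81 Å (0.76).

Where on the path does the transition state lie? The transition state comes at 56% of the stretch of the path in which the bonds change. As for its place, the blind forecast that the transition state would be late holds: judged by how far the bond changes have come, the transition state is late.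

The calculation gives a barrier of 44.0 kcal/mol in electronic energy above the minimum at the reactant end of the path at B3LYP-D3(BJ)/def2-SVP in the gas phase. Beside it stands a barrier of 52.0 kcal/mol in electronic energy above the minimum at the reactant end of the path at ωB97M-V/def2-TZVP//B3LYP-D3(BJ)/def2-SVP in the gas phase. On the height of the crest, the blind forecast of 40.0 kcal/mol for the barrier in electronic energy above the minimum at the reactant end of the path at B3LYP-D3(BJ)/def2-SVP in the gas phase lies 4.0 kcal/mol under the calculated value.

Do C4-N3 and N5-N9 change together or one after the other? The blind forecast that C4-N3 would change before N5-N9 along the path has the numbers leaning against it: they put N5-N9 ahead, though not by enough on every measure for a firm call. For each bond on its own, C4-N3 reaches half of its change at 49% of the stretch of the path in which the bonds change, and N5-N9 reaches half of its change at 31% of that stretch.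

The blind forecast that the path would run in one stage holds: the path runs in one stage.

Beyond the transition state the same two bonds, C4-N3 and N5-N9, come up once more: at 74% of the stretch of the path in which the bonds change the electronic energy at B3LYP-D3(BJ)/def2-SVP in the gas phase is 39.8 kcal/mol above the minimum at the reactant end of the path, with C4-N3 at 2.11 Å (bond order 0.22), N5-N9 at 2.31 Å (0.17).

The point at 74% of that stretch is not the path's end: its energy stands 14.4 kcal/mol above the minimum at the product end of the path. Across the step, the computed profile shows a reaction energy in electronic energy between the minima at the two ends of the path at B3LYP-D3(BJ)/def2-SVP in the gas phase that comes to 25.4 kcal/mol.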